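Two new bonds have to be made in `Cl[C:6]([CH:1]=[CH2:4])=[CH2:8].N#Cc1cccc([CH:9]=[O:7])c1>>N#Cc1cccc([C@@H:9]2[CH2:4][CH:1]=[C:6](Cl)[CH2:8][O:7]2)c1`: C4-C9 and C8-O7. And what gets broken? Nothing comes apart, but the other bonds must change their drawn order: C9-O7 drops to a single bond, C4-C1 drops to a single bond and C6-C8 drops to a single bond, while C1-C6 rises to a double bond. Walk round the product and you pass C9, C4, C1, C6, C8 and O7, a ring of six atoms as drawn, with the chlorine on C6 and the cyano-bearing benzene ring on C9.

As drawn, from left to right, this step is a hetero-Diels-Alder reaction of a diene with a heterodienophile.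

The saddle point and the minima on both sides were optimised at B3LYP-D3(BJ)/def2-SVP, and at the saddle point the reacting atoms form a ring of six atoms, with an endo shape. Every other level you meet today is a single point on those geometries. Two questions are open. How high is the barrier at the geometry's own level, and how far does the number differ from level to level?

Unless the sentence names something else, read every energy as electronic energy at B3LYP-D3(BJ)/def2-SVP in the gas phase and every barrier as measured from the separated molecules. Start there: the calculation finds a barrier of 20.1 kcal/mol at B3LYP-D3(BJ)/def2-SVP in the gas phase, in electronic energy, above the separated molecules. And the step as a whole? It comes with a -24.3 kcal/mol reaction energy at B3LYP-D3(BJ)/def2-SVP in the gas phase, in electronic energy, between the separate, relaxed molecules of the two sides.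

Now change the level. Take the one whose name opens with the same letters as the geometry's own. Here you get a barrier of 28.7 kcal/mol at B3LYP/6-31G(d)//B3LYP-D3(BJ)/def2-SVP in the gas phase, in electronic energy, above the separated molecules. The step itself comes with a -18.4 kcal/mol reaction energy at B3LYP/6-31G(d)//B3LYP-D3(BJ)/def2-SVP in the gas phase, in electronic energy, between the separate, relaxed molecules of the two sides. With B3LYP-D3(BJ)/def2-SVP as the reference, B3LYP/6-31G(d)//B3LYP-D3(BJ)/def2-SVP gives a barrier, counted from the separated molecules, that is 8.6 kcal/mol higher, in electronic energy in the gas phase.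

What about another functional on the same basis set? You read a barrier of 18.0 kcal/mol at PBE0-D3(BJ)/def2-SVP//B3LYP-D3(BJ)/def2-SVP in the gas phase, in electronic energy, above the separated molecules. For the whole step you have a -33.3 kcal/mol reaction energy at PBE0-D3(BJ)/def2-SVP//B3LYP-D3(BJ)/def2-SVP in the gas phase, in electronic energy, between the separate, relaxed molecules of the two sides. With B3LYP-D3(BJ)/def2-SVP as the reference, PBE0-D3(BJ)/def2-SVP//B3LYP-D3(BJ)/def2-SVP gives a barrier, counted from the separated molecules, that is 2.1 kcal/mol lower, in electronic energy in the gas phase.

Two further levels share a different basis set in their names. Take one of them. On those geometries you find a barrier of 24.0 kcal/mol at M06-2X/6-311+G(d,p)//B3LYP-D3(BJ)/def2-SVP in the gas phase, in electronic energy, above the separated molecules. The step stands at a -27.1 kcal/mol reaction energy at M06-2X/6-311+G(d,p)//B3LYP-D3(BJ)/def2-SVP in the gas phase, in electronic energy, between the separate, relaxed molecules of the two sides. With B3LYP-D3(BJ)/def2-SVP as the reference, M06-2X/6-311+G(d,p)//B3LYP-D3(BJ)/def2-SVP gives a barrier, counted from the separated molecules, that is 3.9 kcal/mol higher, in electronic energy in the gas phase.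

And the other? You find a barrier of 25.4 kcal/mol at ωB97X-D/6-311+G(d,p)//B3LYP-D3(BJ)/def2-SVP in the gas phase, in electronic energy, above the separated molecules. Beside it stands a -25.6 kcal/mol reaction energy at ωB97X-D/6-311+G(d,p)//B3LYP-D3(BJ)/def2-SVP in the gas phase, in electronic energy, between the separate, relaxed molecules of the two sides. With B3LYP-D3(BJ)/def2-SVP as the reference, ωB97X-D/6-311+G(d,p)//B3LYP-D3(BJ)/def2-SVP gives a barrier, counted from the separated molecules, that is 5.3 kcal/mol higher, in electronic energy in the gas phase.

One level remains, and it carries a basis set of its own. On the same geometries you read a barrier of 25.6 kcal/mol at ωB97M-V/def2-TZVP//B3LYP-D3(BJ)/def2-SVP in the gas phase, in electronic energy, above the separated molecules. For the step you have a -26.1 kcal/mol reaction energy at ωB97M-V/def2-TZVP//B3LYP-D3(BJ)/def2-SVP in the gas phase, in electronic energy, between the separate, relaxed molecules of the two sides. With B3LYP-D3(BJ)/def2-SVP as the reference, ωB97M-V/def2-TZVP//B3LYP-D3(BJ)/def2-SVP gives a barrier, counted from the separated molecules, that is 5.5 kcal/mol higher, in electronic energy in the gas phase.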